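The bonds that change lie at the metal and at the terminal alkene carbon of this cobalt complex: `[CoH:3]<-1(<-[C-]#[O+])(<-[CH2:5]=[CH:6]1[C@@]1(C[C@@H](O)[C@@]2(C)[C@@H]3[C@H](O)CC[C@]3([C@@H](C)C1)CC[C@H]2C)C)(<-[P:2](c1ccccc1)(c1ccccc1)c1ccccc1)<-[C-:4]#[O+]>>[Co:3](<-[C-]#[O+])(<-[P:2](c1ccccc1)(c1ccccc1)c1ccccc1)(<-[C-:4]#[O+])[C@@H:6]([CH3:5])[C@]1(C)C[C@@H](O)[C@]2([C@@H]3[C@@H](CC[C@]3([C@@H](C)C1)CC[C@H]2C)O)C`. C5-H3 forms while Co3-H3 and Co3-C5 turn into an agostic contact. What happens here is an insertion of an alkene into a cobalt-hydrogen bond that gives the branched alkyl. An arrow in the drawing shows a ligand atom that lends electrons to the metal, and arrows from neighbouring carbons stand for one side-on hold.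

In the starting form Co3 carries H3 directly, and it holds the alkene made of the terminal carbon C5 and its neighbour C6. C6 is bonded to a quaternary ring carbon that bears a methyl group. That carbon belongs to a fused carbocyclic skeleton with hydroxyl groups and further methyl groups. The ligands on Co3 at the start include triphenylphosphine and two carbon monoxide ligands. The carbonyl ligand labelled C4 is one of these. In the end form C6 is bonded to Co3 and to the ring carbon, and C5 is a methyl group on C6.

The drawing leaves several questions open. Where does the phosphorus stand relative to the hydrogen on the metal? At the start P2 stands beside H3 on Co3. How does the alkene sit against Co3-H3? The alkene starts turned across the bond from Co3 to H3 and must line up on the way. Does the end form hold anything beyond its drawn bonds? At the end H3 and C5 are held by Co3 in an agostic contact, which the drawing omits. How many arrangements of the ligands entered the calculation? One arrangement of the ligands was computed. Which spin state applies? All three points were computed with paired spins, as a singlet. The source of the geometries and energies is OrbMol v2, which is a neural network potential; OrbMol v2 approximates ωB97M-V/def2-TZVPD; a small network trained at this level on like steps corrected energies and geometries alike.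

The hydrogen in transit comes first. In the first minimum Co3-H3 is 1.46 Å, at the transition state 1.50 Å, in the second minimum 1.74 Å. C5-H3 runs from 1.61 Å at the saddle to 1.16 Å in the second minimum. The metal and the alkene carbons follow. Co3-C5 reads 2.10 Å in the transition structure, against 2.05 Å in the first minimum and 2.20 Å in the second minimum. At the saddle point Co3-C6 is 2.12 Å, in the second minimum 1.98 Å. In the first minimum C6-C5 is 1.40 Å, at the saddle point 1.41 Å, in the second minimum 1.50 Å. The carbonyl ligand stays on the metal through all of this. Co3-C4 runs from 1.80 Å through 1.77 Å at the saddle point to 1.75 Å. The angles finish the shape of the saddle point. The angle C6-Co3-H3 measures 86° in the transition structure, and the angle Co3-H3-C5 is 85° in the transition state.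

The energies come last. The zero is the starting form, in gas-phase electronic energy. The step carries a barrier of 7.4 kcal/mol. A single starting conformer lies behind the barrier. The end lies 1.8 kcal/mol above the start. Zero-point energy is not part of the electronic energies, and a hydrogen moves in this step. This is one step of the cycle, from a complex taken as formed. The drawing fixed which carbon ends on cobalt, and the calculation did not choose it.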